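I start with what is drawn. The reactant is `O=Cc1ccon1`, and with labels it reads `c1cc([CH:7]=[O:2])no1`. A five-membered ring holds an oxygen and a nitrogen side by side. On the ring carbon next to that nitrogen sits an aldehyde group. Its carbon is C7. C7 carries H7 and is drawn with a double bond to O2. Those three atoms are all I need to watch.

Now the product, `C1=CC(=[C+:7][OH:2])[N-]O1`. The former H7 is on O2. C7 has no hydrogen left and is drawn with a positive formal charge. The ring nitrogen is drawn with a negative formal charge. C7 is now drawn with a double bond to the ring carbon.

I commit to the bond changes. C7-H7 breaks. O2-H7 forms. O2-C7 drops to a single bond. The hydrogen moves from one atom to its direct neighbour. At the saddle point the reacting atoms H7, C7 and O2 form a ring of three atoms.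

The saddle point and the minima on both sides of it were optimised at B3LYP-D3(BJ)/def2-SVP. Every other level is a single point on those geometries. That leaves me with questions. How high is the barrier for this hydrogen shift? How much does the number depend on the level that is named with it? Which way does each change of level go?

Before any energy I fix the convention: energies are given in electronic energy at B3LYP-D3(BJ)/def2-SVP in the gas phase, unless something else is named, and a barrier is counted from the minimum at the reactant end of the path.

I take the shifts before the barriers. I begin with the level that shares the basis set of the geometry's own. Set against B3LYP-D3(BJ)/def2-SVP, B3LYP/def2-SVP//B3LYP-D3(BJ)/def2-SVP moves the barrier, counted from the minimum at the reactant end of the path, by 0.3 kcal/mol, which counts as about the same, both in electronic energy in the gas phase.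

Next I go to the triple-zeta single points. Set against B3LYP-D3(BJ)/def2-SVP, M06-2X/def2-TZVP//B3LYP-D3(BJ)/def2-SVP moves the barrier, counted from the minimum at the reactant end of the path, by 1.0 kcal/mol, which counts as about the same, both in electronic energy in the gas phase.

One level remains. Set against B3LYP-D3(BJ)/def2-SVP, ωB97M-V/def2-TZVP//B3LYP-D3(BJ)/def2-SVP lowers the barrier, counted from the minimum at the reactant end of the path, by 2.5 kcal/mol, both in electronic energy in the gas phase.

Now the barriers themselves, in the same order of levels. For the move of H7 from C7 to O2, on the geometries optimised at B3LYP-D3(BJ)/def2-SVP, the saddle point's and those of the minima on both sides, the barrier in electronic energy above the minimum at the reactant end of the path in the gas phase comes to 86.5 kcal/mol at B3LYP-D3(BJ)/def2-SVP, 86.2 kcal/mol at B3LYP/def2-SVP, 85.5 kcal/mol at M06-2X/def2-TZVP and 84.0 kcal/mol at ωB97M-V/def2-TZVP.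

What does the product end cost? I go through the same four levels again. At the geometry's own level the calculation finds a reaction energy of 53.8 kcal/mol in electronic energy between the minima at the two ends of the path at B3LYP-D3(BJ)/def2-SVP in the gas phase. The second entry is a reaction energy of 53.6 kcal/mol in electronic energy between the minima at the two ends of the path at B3LYP/def2-SVP//B3LYP-D3(BJ)/def2-SVP in the gas phase. Then comes a reaction energy of 51.0 kcal/mol in electronic energy between the minima at the two ends of the path at M06-2X/def2-TZVP//B3LYP-D3(BJ)/def2-SVP in the gas phase. The fourth entry is a reaction energy of 50.0 kcal/mol in electronic energy between the minima at the two ends of the path at ωB97M-V/def2-TZVP//B3LYP-D3(BJ)/def2-SVP in the gas phase.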